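Look at the drawing before anything else: `c1c(F)c(OC[CH:6]=[CH2:8])[c:3]c(c1)-c1ccc(cc1F)N1C(=O)O[C@@H](CNC(C)=O)C1>>c1(-c2ccc(F)c3OC[CH:6][CH2:8][c:3]23)ccc(cc1F)N1C[C@H](CNC(C)=O)OC1=O`. C3 is the aryl carbon with the open valence. One neighbour of C3 bears the oxygen of the allyl group, and the other bears the second aryl ring. Within the allyl group, C6 is the inner alkene carbon and C8 is the terminal methylene. As drawn, the step is a six-membered ring closure by an aryl radical on an allyl group. Which bonds change? C8-C3 forms, and C8-C6 turns into a single bond. The product carries the radical at C6.

What would you expect from the structures alone? The forecaster reasoned that an aryl radical was very reactive and unstabilised. A strong sigma bond would form at the expense of a pi bond, so the step should be strongly exothermic. The transition state should therefore be early. The forecaster argued that the tether would add a cost. The allyl chain would have to rotate so that its alkene terminus could reach the radical orbital. An early transition state should leave the forming bond long, but the tether should pull it slightly tighter than in an intermolecular addition.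

Now, what does the transition state look like? In the calculation it has C8-C3 at 2.31 Å at the transition state, beside a C8-C6 length of 1.35 Å at the saddle point. The forecast of 2.25 Å for C8-C3 turned out 0.06 Å too short. For the alkene bond, the reactant shows C8-C6 measuring 1.32 Å at the path's reactant end, and the product shows C8-C6 at 1.48 Å at the end of the path. The new bond in the product appears as C8-C3 at 1.51 Å at the product end of the path.

How large is the barrier? Barriers count from the minimum on the reactant side, as gas-phase electronic energy. Both geometries and energies stem from OrbMol v2, which is a neural network potential. The computation returns a 6.2 kcal/mol barrier. The blind forecast of 8.0 kcal/mol for the barrier came out 1.8 kcal/mol too high. And where does the step finish? For the whole step you find a -39.5 kcal/mol reaction energy between the path's two minima. The path was followed from one starting conformer. The potential was built to copy ωB97M-V/def2-TZVPD.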